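Let us start with what sits around the reacting atoms in `[H]/[O+]=C(/O)[C@H:9]1[C-:8]=[N:5]1`. C9, C8 and N5 make up a small ring. C9 carries one hydrogen and, outside the ring, a carbon that bears two oxygens, one of them drawn with the positive charge. C8 is drawn with the negative charge and a double bond to N5, and it has no substituent of its own. N5 is bonded to the two ring carbons and to nothing else.

Now we look across the arrow at `OC(O)=[CH:9][C:8]#[N:5]`. The ring is gone: C9-N5 breaks. N5 ends as the terminal atom of a cyano group whose carbon is C8, and C9 is drawn with a double bond to the carbon that holds the two hydroxyl groups. No atom leaves and none arrives, so we have an isomerisation by ring opening. At the saddle point the reacting atoms form a ring of three atoms.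

So we have two questions for the board. How high is the climb to that saddle point? And by how much does the answer move when the energy is evaluated at the other levels, with the structures kept?

For the convention, what follows is electronic energy at B3LYP-D3(BJ)/def2-SVP in the gas phase wherever nothing else is named, with each barrier counted from the minimum at the reactant end of the path.

For the ring opening the calculation gives an 8.2 kcal/mol barrier in electronic energy above the minimum at the reactant end of the path at B3LYP-D3(BJ)/def2-SVP in the gas phase. We go on through the other levels one by one. Next the calculation gives an 8.3 kcal/mol barrier in electronic energy above the minimum at the reactant end of the path at B3LYP/def2-SVP//B3LYP-D3(BJ)/def2-SVP in the gas phase. Then it gives a 10.5 kcal/mol barrier in electronic energy above the minimum at the reactant end of the path at M06-2X/def2-TZVP//B3LYP-D3(BJ)/def2-SVP in the gas phase. At the remaining level it gives a 9.3 kcal/mol barrier in electronic energy above the minimum at the reactant end of the path at ωB97M-V/def2-TZVP//B3LYP-D3(BJ)/def2-SVP in the gas phase.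

The reaction energies come next, in the same order of levels. From ring to open chain the calculation gives a reaction energy of -55.0 kcal/mol in electronic energy between the minima at the two ends of the path at B3LYP-D3(BJ)/def2-SVP in the gas phase. It then gives a reaction energy of -55.0 kcal/mol in electronic energy between the minima at the two ends of the path at B3LYP/def2-SVP//B3LYP-D3(BJ)/def2-SVP in the gas phase. After that comes a reaction energy of -51.1 kcal/mol in electronic energy between the minima at the two ends of the path at M06-2X/def2-TZVP//B3LYP-D3(BJ)/def2-SVP in the gas phase. The fourth value is a reaction energy of -50.9 kcal/mol in electronic energy between the minima at the two ends of the path at ωB97M-V/def2-TZVP//B3LYP-D3(BJ)/def2-SVP in the gas phase.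

Now we set the barriers against the starting value. In electronic energy in the gas phase, the change from B3LYP-D3(BJ)/def2-SVP to B3LYP/def2-SVP//B3LYP-D3(BJ)/def2-SVP moves the barrier, counted from the minimum at the reactant end of the path, by 0.1 kcal/mol, which counts as about the same. In electronic energy in the gas phase, the change from B3LYP-D3(BJ)/def2-SVP to M06-2X/def2-TZVP//B3LYP-D3(BJ)/def2-SVP raises the barrier, counted from the minimum at the reactant end of the path, by 2.4 kcal/mol. In electronic energy in the gas phase, the change from B3LYP-D3(BJ)/def2-SVP to ωB97M-V/def2-TZVP//B3LYP-D3(BJ)/def2-SVP raises the barrier, counted from the minimum at the reactant end of the path, by 1.1 kcal/mol.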